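In `CC(C)(C)[C@@:6]1(C)[CH:4]=[CH:8][CH2:7][S:3]1(=O)=O>>CC(C)(C)/[C:6](C)=[CH:4]/[CH:8]=[CH2:7].O=[S:3]=O` the bonds that have to be broken are C6-S3 and C7-S3, the two ring bonds at sulfur. As drawn, from left to right, this step is a cheletropic loss of sulfur dioxide from a 3-sulfolene to a diene. The reactant is a five-membered ring made up of S3, C6, C4, C8 and C7, and S3 carries two oxygen atoms besides its two ring bonds. The two bonds to be broken lead from S3 to carbons that bear different groups. C6 is a quaternary stereocentre: it holds a methyl group and a tert-butyl group as well as its ring bonds to S3 and C4, and it has no hydrogen. C7 is a methylene carbon with two hydrogens, bonded to S3 and C8. The one carbon-carbon double bond of the ring is C4-C8, with one hydrogen on each of its two carbons. No new bond joins two atoms that stand apart in the reactant: every change among the carbons lies on a bond already present in the ring. C4-C8 drops to a single bond, C6-C4 rises to a double bond, and C8-C7 rises to a double bond. Two molecules come out of the step. One is sulfur dioxide, which is S3 with its two oxygen atoms. The other is an open-chain diene, in which C7 is now a terminal methylene and C6, no longer a stereocentre, is an alkene carbon holding the methyl and tert-butyl groups. As drawn, the tert-butyl group on C6 stands trans to C8 across C6-C4. Electronic energies in the gas phase, barriers from the reactant at its lowest located minimum; both levels on geometries from B3LYP-D3(BJ)/def2-SVP. At B3LYP-D3(BJ)/def2-SVP this step's barrier is 19.7 kcal/mol, at ωB97M-V/def2-TZVP 33.1 kcal/mol: a move by +13.4 kcal/mol. Over 477 steps of the class, computed alike, that change has a median of +14.2 kcal/mol; its middle eight tenths run from +13.2 kcal/mol to +15.4 kcal/mol: this step lies inside that span. For a next step of this class computed alike: add the class's median to the barrier at B3LYP-D3(BJ)/def2-SVP and allow for 1.2 kcal/mol: so near the sum came to the barrier at ωB97M-V/def2-TZVP in eight of ten or more of these steps. Tried on this step: 33.9 kcal/mol expected, 33.1 kcal/mol found at ωB97M-V/def2-TZVP: off by 0.8 kcal/mol, inside the allowance.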